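Groups first, in `CC(C)(C)[C:9](=O)[O:6]/[C:3](C)=[CH:7]\[C:5](C(F)(F)F)=[O:4]>>CC(C)(C)[C:9](=O)[O:4]/[C:5](C(F)(F)F)=[CH:7]\[C:3](C)=[O:6]`. C3 carries a methyl group and the ester oxygen O6; C5 carries the trifluoromethyl group and the ketone oxygen O4. C7 joins C3 to C5 and bears one hydrogen. C9 is the acyl carbon, bonded to O6 and carrying the tert-butyl group and its own carbonyl oxygen. Going to the drawn product, O4-C9 forms and O6-C9 breaks. C5-C7 rises to a double bond, C3-O6 rises to a double bond, O4-C5 drops to a single bond and C7-C3 drops to a single bond. As drawn, from left to right, this step is a 1,5-shift of an acyl group between the two oxygens of an enol ester of a 1,3-dicarbonyl compound.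

From the structures one would expect the trifluoromethyl group on C5 to pull electron density from O4 and make it a poor nucleophile toward C9. The forecaster reasoned that the tert-butyl group on C9 should slightly disfavour that attack. The forecaster thought that the activated ester carbonyl should work against both effects. For the two ends, the forecaster argued that a carbonyl next to a strongly electron-withdrawing group should be penalized, and that an enol carbon bearing that group should be tolerated. So the forecaster expected the product to lie below the reactant.

Now a convention for the energies: barriers are counted from the reactant at its lowest located minimum; unless something else is named they are given in electronic energy, in the gas phase, at ωB97M-V/def2-TZVP//B3LYP-D3(BJ)/def2-SVP.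

How high is the climb? The calculation gives a barrier of 14.6 kcal/mol in electronic energy above the reactant at its lowest located minimum at ωB97M-V/def2-TZVP//B3LYP-D3(BJ)/def2-SVP in the gas phase. The blind forecast of 29.0 kcal/mol for the barrier in electronic energy above the reactant at its lowest located minimum at ωB97M-V/def2-TZVP//B3LYP-D3(BJ)/def2-SVP in the gas phase lies 14.4 kcal/mol over the calculated value.

The reactant's lowest minimum is one starting point; the minimum that the path itself reaches at its reactant end is another. That second start gives a barrier of 14.5 kcal/mol in electronic energy above the minimum at the reactant end of the path at ωB97M-V/def2-TZVP//B3LYP-D3(BJ)/def2-SVP in the gas phase.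

Next, the same structures under other methods. Keeping the structures of the saddle point and of the minima on both sides as B3LYP-D3(BJ)/def2-SVP gave them, the barrier in electronic energy above the reactant at its lowest located minimum in the gas phase is 12.2 kcal/mol at B3LYP-D3(BJ)/def2-SVP, 12.4 kcal/mol at B3LYP/6-31G(d), 12.2 kcal/mol at B3LYP-D3(BJ)/def2-TZVP, 15.0 kcal/mol at ωB97X-D/6-311+G(d,p) and 14.6 kcal/mol at ωB97M-V/def2-TZVP. Each shift can also be taken against the method that made the geometries. In electronic energy in the gas phase, the change from B3LYP-D3(BJ)/def2-SVP to B3LYP/6-31G(d)//B3LYP-D3(BJ)/def2-SVP moves the barrier, counted from the reactant at its lowest located minimum, by 0.1 kcal/mol, which counts as about the same. Enlarging the basis comes next: in electronic energy in the gas phase, the change from B3LYP-D3(BJ)/def2-SVP to B3LYP-D3(BJ)/def2-TZVP//B3LYP-D3(BJ)/def2-SVP moves the barrier, counted from the reactant at its lowest located minimum, by 0.0 kcal/mol, which counts as about the same. The last of these shifts is this one: in electronic energy in the gas phase, the change from B3LYP-D3(BJ)/def2-SVP to ωB97X-D/6-311+G(d,p)//B3LYP-D3(BJ)/def2-SVP raises the barrier, counted from the reactant at its lowest located minimum, by 2.7 kcal/mol.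

Solvent comes last, one medium at a time, each in two models. Going from the gas phase to a conductor-like polarizable continuum model of acetonitrile at B3LYP-D3(BJ)/def2-SVP, in electronic energy, raises the barrier, counted from the reactant at its lowest located minimum, by 1.2 kcal/mol. The second model of that solvent: going from the gas phase to the SMD (solvation model based on density) continuum model of acetonitrile at B3LYP-D3(BJ)/def2-SVP, in electronic energy, moves the barrier, counted from the reactant at its lowest located minimum, by 1.0 kcal/mol, which counts as about the same. Then the other solvent. Going from the gas phase to a conductor-like polarizable continuum model of toluene at B3LYP-D3(BJ)/def2-SVP, in electronic energy, moves the barrier, counted from the reactant at its lowest located minimum, by 0.7 kcal/mol, which counts as about the same. Its second model: going from the gas phase to the SMD (solvation model based on density) continuum model of toluene at B3LYP-D3(BJ)/def2-SVP, in electronic energy, moves the barrier, counted from the reactant at its lowest located minimum, by 0.4 kcal/mol, which counts as about the same.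

Finally, where the step leads. The path ends with a reaction energy in electronic energy between the minima at the two ends of the path at ωB97M-V/def2-TZVP//B3LYP-D3(BJ)/def2-SVP in the gas phase that comes to -0.5 kcal/mol. Beside it stands a reaction energy in electronic energy between the minima at the two ends of the path at B3LYP-D3(BJ)/def2-SVP in the gas phase that comes to -0.1 kcal/mol. The third figure is a reaction energy in electronic energy between the separate, relaxed molecules of the two sides at ωB97M-V/def2-TZVP//B3LYP-D3(BJ)/def2-SVP in the gas phase that comes to -0.4 kcal/mol. The blind forecast of -3.0 kcal/mol for the reaction energy in electronic energy between the separate, relaxed molecules of the two sides at ωB97M-V/def2-TZVP//B3LYP-D3(BJ)/def2-SVP in the gas phase lies 2.6 kcal/mol under the calculated value.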